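The reactant `C[C@H]1CO[CH:5]=[N:9]1` is a five-membered ring that holds one oxygen and one nitrogen. C5 sits between these two heteroatoms: it is singly bonded to the ring oxygen, doubly bonded to N9, and carries the hydrogen H5. N9 is in turn joined to the ring carbon that bears the methyl group, and a methylene group closes the ring back to the oxygen. In the product `C[C@H]1C[O+]=[C-]N1` the hydrogen stands on nitrogen, and the carbon is drawn with a negative formal charge next to a positively charged oxygen. With labels the step reads `C[C@H]1CO[CH:5]=[N:9]1>>C[C@H]1C[O+]=[C-:5][NH:9]1`. Two bonds to hydrogen are at stake: C5-H5 breaks and N9-H5 forms. H5, C5 and N9 make up a ring of three atoms at the transition state.

What would one expect from the structures alone? The forecaster reasoned that the hydrogen would have to pass through a tight three-membered arrangement, weakly held by either partner. It reasoned also that a strong bond from carbon to hydrogen would have to be given up and its electrons turned into a lone pair on carbon. The forecaster judged the product to be considerably less stable than the reactant, and it reasoned that both features should make the barrier very large. From the same judgement the forecaster inferred that the transition state should come late. The forecaster thought that C5-H5 would have to lengthen to let the hydrogen swing toward nitrogen, so that this bond should change before N9-H5. The forecaster pictured the transfer as one continuous motion, which should leave the path with a single stage.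

Two conventions are needed to follow the path. For the energies, barriers are counted from the minimum at the reactant end of the path; unless something else is named they are given in electronic energy, in the gas phase, at B3LYP-D3(BJ)/def2-SVP. For the bonding, by bond order is meant the Wiberg bond order in the IAO basis, by charge the IAO charge.

The place to look near the reactant end is the hydrogen and its distances to its two neighbours. The calculation finds that at 9% of the stretch of the path in which the bonds change the electronic energy at B3LYP-D3(BJ)/def2-SVP in the gas phase is 53.2 kcal/mol above the minimum at the reactant end of the path, with N9-H5 at 1.58 Å (bond order 0.08), C5-H5 at 1.15 Å (0.83).

What to look at next is the point where the energy of the path has its maximum, and again the two contacts of H5. There, at 44% of that stretch the energy is 71.2 kcal/mol, with N9-H5 at 1.29 Å (bond order 0.39), C5-H5 at 1.28 Å (0.49). For the location of the saddle point, the transition state comes at 44% of the stretch of the path in which the bonds change. On the position of the saddle point, the blind forecast that the transition state would be late does not hold: judged by how far the bond changes have come, the transition state is central.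

The height of the climb is the next question. The calculation gives a barrier of 71.2 kcal/mol in electronic energy above the minimum at the reactant end of the path at B3LYP-D3(BJ)/def2-SVP in the gas phase. A single-point evaluation on the same geometries gives a barrier of 69.7 kcal/mol in electronic energy above the minimum at the reactant end of the path at ωB97M-V/def2-TZVP//B3LYP-D3(BJ)/def2-SVP in the gas phase. As for the height, the blind forecast of 78.0 kcal/mol for the barrier in electronic energy above the minimum at the reactant end of the path at B3LYP-D3(BJ)/def2-SVP in the gas phase came out 6.8 kcal/mol too high.

There remains the sequence of the two bonds to hydrogen. According to the calculation, C5-H5 is half changed at 46% of the stretch of the path in which the bonds change, and N9-H5 is half changed at 49% of that stretch. At the saddle point itself, C5-H5 and N9-H5 are about equally far along at the transition state. On the sequence, the blind forecast that C5-H5 would change before N9-H5 along the path stays open: the calculation does not settle it.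

Finally, on the form of the path as a whole, the forecast that the path would run in one stage holds: the path has a single stage.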